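`C[C:5](=O)[N:7](C)[C:9](C)=[CH2:4]`

Which bonds have to be made and which broken among C4, C5, N7 and C9 in `C[C:5](=O)[N:7](C)[C:9](C)=[CH2:4]>>C[C:5](=O)[CH2:4]/[C:9](C)=[N:7]\C`? This step is classed by the bonds that change in it: a carbon-carbon bond forms, a carbon-nitrogen bond breaks, a carbon-nitrogen single bond becomes a double bond and a carbon-carbon double bond becomes a single bond; the other members are steps that start from one molecule, taken from two public data sets and computed anew, that share this pattern. Membership goes by the changing bonds and by which of them share an atom, not by what else the molecule bears; the largest member has 10 non-hydrogen atoms.

Now put labels on that. Start from the reactant, `C[C:5](=O)[N:7](C)[C:9](C)=[CH2:4]`. What do you see at nitrogen? N7 carries three carbons: a methyl group, the carbonyl carbon C5 of an acetyl group, and the alkene carbon C9. C5 bears a methyl group and the carbonyl oxygen. C9 bears a methyl group and stands in a double bond to C4, the methylene end of the alkene. Where does the acetyl group end up? On C4: C4-C5 forms and C5-N7 breaks. What becomes of the alkene? C4-C9 drops to a single bond, and C9-N7 rises to a double bond. All four labelled atoms take part at one saddle point, where the reacting atoms form a ring of four atoms. The product, `C[C:5](=O)[CH2:4]/[C:9](C)=[N:7]\C`, is a ketone and an imine in one chain: C4 is now a methylene group between the carbonyl carbon C5 and the imine carbon C9, and N7 bears its methyl group on the same side of the new double bond as C4.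

B3LYP-D3(BJ)/def2-SVP, gas phase, for energies, geometries and harmonic frequencies alike; in this class one molecule passes through the saddle point, and both barriers count from the minimum at the reactant end of the path. No vibration is ever at rest; what all of them keep at absolute zero is the zero-point energy, and its change enters the barrier. A correction of -2.6 kcal/mol leads from this step's barrier of 71.9 kcal/mol in electronic energy to 69.3 kcal/mol with zero-point energy. Counted over 194 of the class's steps, the correction has a median of -2.3 kcal/mol; the middle four fifths reach from -3.1 kcal/mol to -1.6 kcal/mol; the step told here lies inside that range. To estimate a further step of this class, take 2.3 kcal/mol off its electronic barrier and expect to be within 0.8 kcal/mol, as for at least four in five counted steps. Checked on this step itself: 69.6 kcal/mol from the rule, 69.3 kcal/mol from the calculation, a distance of 0.3 kcal/mol, inside the margin.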